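How high is the barrier when this gold-bound alkyne closes its ring? Start with the drawing of the step: `[Au+:4]<-1(<-[C:2]2N(c3c(cc(C)cc3C)C)CCN2c2c(C)cc(C)cc2C)<-[C:1](#[C:3]1C)c1c(nc(n(c1)[C@H]1[C@@H]([C@@H]([C@@H](CO)[S@@+]1[O-])O)O)=O)[NH2:5]>>[Au:4](<-[C:2]1N(c2c(cc(cc2C)C)C)CCN1c1c(cc(cc1C)C)C)[C:1]1c2c([NH2+:5][C:3]=1C)nc(=O)n(c2)[C@@H]1[S@@+]([C@@H]([C@@H](O)[C@H]1O)CO)[O-]`

An arrow marks a ligand atom that lends electrons to the metal, and neighbouring carbons with arrows are held side-on as one unit. At the start Au4 carries a dimesityl imidazolidinylidene carbene. Behind energies and coordinates stands OrbMol v2, which is a neural network potential. Au4 also holds the alkyne C1-C3 side-on. C3 carries a methyl group, C1 sits on a pyrimidinone ring, and the neighbouring ring carbon bears the amino nitrogen N5. A ring nitrogen carries a sugar-like ring containing a sulfur-oxygen unit. The step is the closure of a five-membered ring by a neighbouring heteroatom on a gold-bound alkyne. The whole is a singly charged cation, treated without a counterion. This is one step of the cycle, from a complex taken as already formed. In the drawing C3-N5 forms while Au4-C3 breaks.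

The forecaster had the drawing, the kind of step, the method and a note on the starting form, and no number. It took the carbene as a strong donor whose saturated backbone left the gold only moderately electrophilic, and it placed the mesityl walls away from the reacting edge. It judged N5 a poor nucleophile, its lone pair being spread into the electron-poor pyrimidinone ring, and it saw a tight endo closure in which N5 had to reach across to C3. It gave the methyl on C3 a small role in polarising the alkyne, slipping gold toward C1 and marking C3 as the electrophilic end, yet the weak nucleophile still pointed it to a moderate barrier. For the product, it weighed a strong gold-vinyl sigma bond, the new carbon-nitrogen bond and the loss of the alkyne against a positive charge localised on an ammonium nitrogen, with no base to relieve it. These seemed to it almost to cancel, leaving the step a little uphill. With a weak nucleophile and scant net energy change, it placed the saddle somewhat late, with gold sliding onto C1.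

OrbMol v2 aims to copy ωB97M-V/def2-TZVPD; a small network taught at that level on like steps corrected its electronic energies. Zero-point energy is left out of the electronic energies. Barriers are counted from the first minimum, as gas-phase electronic energy, if nothing else is said. The answer to the opening question is a climb of 21.4 kcal/mol in electronic energy to the saddle point. The barrier belongs to a single starting conformer. On the barrier in electronic energy the forecaster named 19.0 kcal/mol, which is 2.4 kcal/mol too low. The step ends 3.3 kcal/mol above its start in electronic energy. On end minus start in electronic energy the forecaster named 3.0 kcal/mol, which is 0.3 kcal/mol too low. The same saddle point asks 18.1 kcal/mol in electronic energy for the reverse step. The step carries 23.6 kcal/mol as the free energy of activation at 298 K and one atmosphere (low modes after Grimme). In free energy at 298 K the end lies at 8.2 kcal/mol against the start. Thermal terms come from the uncorrected potential.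

Now turn to the geometry. C3-N5 is 2.20 Å at the top and 1.52 Å at the finish. The guess for C3-N5 at the transition state, 1.90 Å, lay 0.30 Å too short. At the top Au4-C3 is 2.74 Å; it is 2.23 Å at the outset and 3.04 Å at the finish. The guess for Au4-C3 at the saddle point, 2.85 Å, proved 0.11 Å too long. Au4-C1 is 2.23 Å at the outset, 2.07 Å at the top and 2.04 Å at the finish. C1-C3 measures 1.27 Å at the top, against 1.23 Å at the outset and 1.34 Å at the finish. At the outset the angle Au4-C1-C3 is 74°, at the top 108°, at the finish 127°. At the top the angle C2-Au4-C1 is 180°, at the finish 179°. Au4-C2 goes from 2.04 Å through 2.03 Å at the top to 2.04 Å.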